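Straight from the drawing: in `COC[C@@H:4]1[CH:5]=[CH:9][C:6]1=O>>COC/[CH:4]=[CH:5]/[CH:9]=[C:6]=O` the methoxymethyl group sits on C4 and the carbonyl oxygen on C6, with one hydrogen each on C5 and C9. The step drawn here, read from left to right, is an electrocyclic ring opening of a cyclobutenone to a vinylketene. The left-hand molecule is a four-membered all-carbon ring with one double bond in the ring and a ketone on it. The right-hand molecule is an open chain, an alkene joined through a single bond to a ketene unit. C6-C4 breaks, and that ring bond is the one bond lost outright. No pair of atoms that is unbonded on the left is bonded on the right. C9-C5 drops to a single bond. C5-C4 rises to a double bond, and C6-C9 rises to a double bond, which puts C6 in two adjacent double bonds, one to C9 and one to oxygen. C4 is a stereocentre on the left and carries no stereo mark on the right; the new double bond at C4 is drawn trans, with the methoxymethyl group and C9 on opposite sides. Energies, geometries and harmonic frequencies alike come from B3LYP-D3(BJ)/def2-SVP, gas phase; for both reaction energies the reactant side's energy is taken off the product side's: a difference between the reactant and the product, each at its lowest located minimum; the class is one in which one molecule becomes another. This step's reaction energy: -5.6 kcal/mol in electronic energy, -6.7 kcal/mol with zero-point energy; the correction is -1.1 kcal/mol. Zero-point energy is what vibrations hold even at absolute zero; the number of molecules stays the same, so no free motion is traded for vibration: the correction comes from vibrations that have grown stiffer or softer. For the 14,077 computed steps of whatever class in which one molecule becomes another, the largest with 26 non-hydrogen atoms, 0.0 kcal/mol is the median correction, and from -0.9 kcal/mol to +1.8 kcal/mol lie four in five; a step of an unknown class can go by its electronic reaction energy alone, give or take 1.8 kcal/mol. Narrowed to this class (919 counted steps) the median correction is -1.0 kcal/mol and four in five fall between -1.3 kcal/mol and -0.6 kcal/mol; the step told here stands inside that range. On a further step of the class the estimate of the reaction energy with zero-point energy is its electronic reaction energy less 1.0 kcal/mol, give or take 0.4 kcal/mol (how far that range reaches from its median); neither margin says how accurate a reaction energy is at this level: each measures the spread of the correction. Here the rule by the count of molecules leaves -5.6 kcal/mol as it stands, and the calculation gives -6.7 kcal/mol: a gap of 1.1 kcal/mol, inside that rule's margin of 1.8 kcal/mol. By the class's median, -5.6 kcal/mol less 1.0 kcal/mol, the estimate for this step is -6.6 kcal/mol: a gap of 0.1 kcal/mol to the computed -6.7 kcal/mol, inside the class's margin of 0.4 kcal/mol; of the two the class's rule lands nearer.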